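Silicon, a carbonyl carbon and the oxygen on that carbon are the reacting atoms in `C[SiH:2](C)[C:8](c1ccc(C#N)cc1)=[O:4]>>C[SiH:2](C)[O:4][C:8]c1ccc(C#N)cc1`.

The step drawn here, read from left to right, is a 1,2-shift of silicon from carbon to oxygen in an acylsilane.

Which groups does each reacting atom carry? Si2 bears two methyl groups and one hydrogen, and its fourth bond runs to C8. C8 is double-bonded to O4 and also carries a benzene ring, on which a cyano group stands para to C8. O4 has C8 as its only partner.

Which bonds change between these atoms? The Si2-C8 bond breaks and a new Si2-O4 bond forms, as silicon passes from C8 to O4. The C8-O4 bond drops to a single bond.

What is the molecule on the right? It is a siloxycarbene, an isomer of the acylsilane, with one molecule on each side and neither carrying a formal charge. O4 now links Si2 to C8. C8 is drawn with two bonds only, one to O4 and one to the ring, and it holds no hydrogen.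

Every barrier here is an electronic energy at B3LYP-D3(BJ)/def2-SVP; each barrier stands above the reactant at its lowest located minimum; every structure stays as optimised in the gas phase; a solvent model changes the energy alone.

This step's barrier is 36.8 kcal/mol in the gas phase and 37.5 kcal/mol in a conductor-like polarizable continuum model of toluene, a shift of +0.7 kcal/mol with the change of medium.

Among the steps counted for the class, 105 in all, the shift of the barrier has +0.5 kcal/mol as its median and +0.1 kcal/mol to +0.9 kcal/mol as the span of eight in ten; this step is one of the counted; it lies within that span.

For a further step that belongs to this class, the barrier in the gas phase plus 0.5 kcal/mol serves as the estimate of the one in the conductor-like model of toluene; the margin on that is 0.4 kcal/mol, the farthest that the span runs from its median; the margin speaks of the shift alone and leaves open whether the continuum model is right; with 0.4 kcal/mol of margin on 0.5 kcal/mol, eight cases of ten share the sign of the shift, while its size runs from +0.1 kcal/mol to +0.9 kcal/mol.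

On the present step 36.8 kcal/mol plus 0.5 kcal/mol comes out at 37.3 kcal/mol; computed in the conductor-like model of toluene, the barrier is 37.5 kcal/mol, so that 0.2 kcal/mol lies between the two, inside the margin; the barrier in the gas phase, left as it is, lies 0.7 kcal/mol from the value computed in the conductor-like model of toluene.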